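Which of the four ring closures open to `C=CC(=C)C1CC1` and `C=C(C)[N+](=O)[O-]` comes to the lowest barrier?

The answer starts from the labelled structures. The diene is `C1CC1[C:7]([CH:3]=[CH2:1])=[CH2:9]`, with the cyclopropyl group on C7; the dienophile is `C[C:4]([N+](=O)[O-])=[CH2:5]`, with a methyl group and the nitro group on C4. The diene's ends are C1 and C9, the dienophile's ends are C4 and C5, and two bonds form on every path. Two pairings of these ends exist. In the meta pairing, C1-C5 and C9-C4 form, as drawn in `C1CC1[C:7]([CH:3]=[CH2:1])=[CH2:9].C[C:4]([N+](=O)[O-])=[CH2:5]>>C[C@@:4]1([N+](=O)[O-])[CH2:9][C:7](C2CC2)=[CH:3][CH2:1][CH2:5]1`. In the para pairing, C1-C4 and C9-C5 form, as drawn in `C1CC1[C:7]([CH:3]=[CH2:1])=[CH2:9].C[C:4]([N+](=O)[O-])=[CH2:5]>>C[C@:4]1([N+](=O)[O-])[CH2:1][CH:3]=[C:7](C2CC2)[CH2:9][CH2:5]1`. The names can be read off the products: in the meta product, C9 alone lies between C7 and C4, and in the para product, C7 and C4 stand opposite each other in the six-membered ring.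

Where bond orders enter below, the bond orders are of Wiberg's kind, in the IAO basis, at B3LYP-D3(BJ)/def2-SVP. In both pairings C3-C7 rises to a double bond, and C1-C3, C7-C9 and C4-C5 drop to a single bond. Each pairing comes in two orientations, endo and exo, named by the nitro group, and at each of the four transition states the reacting atoms form a ring of six atoms. Three questions stay open. What do the new bonds look like at each transition state? How high is each barrier? How far has each new bond come?

One convention covers the energies: what follows is electronic energy at ωB97M-V/def2-TZVP on geometries from B3LYP-D3(BJ)/def2-SVP in the gas phase, with each barrier counted from the separated molecules, wherever nothing else is named. The optimised endo structure of the meta pairing has lengths of 2.11 Å for C1-C5 and 2.50 Å for C9-C4 at the transition state of the endo meta path, and it comes to a 15.9 kcal/mol barrier in electronic energy above the separated molecules at ωB97M-V/def2-TZVP//B3LYP-D3(BJ)/def2-SVP in the gas phase on the endo meta path. Turning to the para pairing, the exo saddle point has lengths of 2.55 Å for C1-C4 and 2.06 Å for C9-C5 at the transition state of the exo para path, and the calculation assigns it a 16.3 kcal/mol barrier in electronic energy above the separated molecules at ωB97M-V/def2-TZVP//B3LYP-D3(BJ)/def2-SVP in the gas phase on the exo para path. Its endo partner has lengths of 2.57 Å for C1-C4 and 2.07 Å for C9-C5 at the transition state of the endo para path, and that path shows a 14.9 kcal/mol barrier in electronic energy above the separated molecules at ωB97M-V/def2-TZVP//B3LYP-D3(BJ)/def2-SVP in the gas phase on the endo para path. Back in the meta pairing, the exo structure has lengths of 2.12 Å for C1-C5 and 2.45 Å for C9-C4 at the transition state of the exo meta path, and its path has a 17.0 kcal/mol barrier in electronic energy above the separated molecules at ωB97M-V/def2-TZVP//B3LYP-D3(BJ)/def2-SVP in the gas phase on the exo meta path.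

Which orientation has the lower barrier in the para pairing? The barrier in electronic energy above the separated molecules at ωB97M-V/def2-TZVP//B3LYP-D3(BJ)/def2-SVP in the gas phase on the exo para path, 16.3 kcal/mol, is higher than that on the endo para path, 14.9 kcal/mol. And in the meta pairing? The barrier in electronic energy above the separated molecules at ωB97M-V/def2-TZVP//B3LYP-D3(BJ)/def2-SVP in the gas phase on the exo meta path, 17.0 kcal/mol, is higher than that on the endo meta path, 15.9 kcal/mol. How do the two endo paths stand to each other? The barrier in electronic energy above the separated molecules at ωB97M-V/def2-TZVP//B3LYP-D3(BJ)/def2-SVP in the gas phase of the endo meta path and that of the endo para path lie 1.0 kcal/mol apart, which counts as about the same. On the question put at the start, the endo para path and the endo meta path lie too close to name a winner. The four paths together span a range of 2.1 kcal/mol between the lowest and the highest value of the barrier in electronic energy above the separated molecules at ωB97M-V/def2-TZVP//B3LYP-D3(BJ)/def2-SVP in the gas phase in the series.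

What sets the transition states apart, and which new bond has come further in each? Start with the meta pairing: C1-C5 has covered 42% of the way to its product bond order at the transition state of the endo meta path, and C9-C4 has covered 22% of the way to its product bond order. C1-C5 is further along than C9-C4 at the transition state of the endo meta path. Its exo partner comes next: C1-C5 has covered 42% of the way to its product bond order at the transition state of the exo meta path, and C9-C4 has covered 25% of the way to its product bond order. Now the para pairing. C1-C4 has covered 20% of the way to its product bond order at the transition state of the exo para path, and C9-C5 has covered 45% of the way to its product bond order. At the transition state of the exo para path, C9-C5 is further along than C1-C4. C1-C4 has covered 19% of the way to its product bond order at the transition state of the endo para path, and C9-C5 has covered 46% of the way to its product bond order. At the transition state of the endo para path, C1-C4 is less advanced than C9-C5.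

Where do these saddle points stand on the way from the separated molecules to the products? The transition state is early in all four paths. And what do the other ends of the paths look like, with each product set against the separated molecules? In rising order of the reaction energy in electronic energy between the separate, relaxed molecules of the two sides at ωB97M-V/def2-TZVP//B3LYP-D3(BJ)/def2-SVP in the gas phase: the exo meta path, -51.2 kcal/mol, and the endo meta path, -51.1 kcal/mol, and the endo para path, -50.9 kcal/mol, and the exo para path, -50.6 kcal/mol, about the same.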